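I look at the drawing first: `C[C@@H:7]1[C:2](Cc2ccccc2)=[CH:5][CH2:6][S:4]1(=O)=O>>C/[CH:7]=[C:2](/Cc1ccccc1)[CH:5]=[CH2:6].O=[S:4]=O`. The ring has five atoms: S4, C7, C2, C5 and C6. A methyl group sits on C7, and C7 is bonded to S4. A benzyl group sits on C2, right next to C7. C6 is a methylene carbon bonded to S4. S4 carries two oxygens. C7-S4 and C6-S4 must break, and sulfur dioxide leaves. As drawn, from left to right, this step is a cheletropic loss of sulfur dioxide from a 3-sulfolene to a diene.

What would one expect from this? The forecaster reasoned that the methyl group on C7 would favour stretching of C7-S4 and lower the barrier slightly. The forecaster judged that the benzyl group on C2 would do little to the energetics of bond breaking. It expected neither group to conjugate with the reacting orbitals, so the barrier should stay typical of simple alkyl-substituted rings of this type. The forecaster reasoned that trading two carbon-sulfur single bonds for one extra carbon-carbon pi bond plus free sulfur dioxide would cost electronic energy. It expected the new conjugated diene to win back part of that cost.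

Now I want numbers. Energies are given in electronic energy at ωB97M-V/def2-TZVP//B3LYP-D3(BJ)/def2-SVP in the gas phase, unless something else is named, and a barrier is counted from the reactant at its lowest located minimum. I begin with the bare saddle point. The calculation gives a barrier in electronic energy above the reactant at its lowest located minimum at ωB97M-V/def2-TZVP//B3LYP-D3(BJ)/def2-SVP in the gas phase that comes to 38.4 kcal/mol. On the height of this climb, the blind forecast of 33.0 kcal/mol for the barrier in electronic energy above the reactant at its lowest located minimum at ωB97M-V/def2-TZVP//B3LYP-D3(BJ)/def2-SVP in the gas phase came out 5.4 kcal/mol too low.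

Next I go through the kinds of energy, one at a time. With zero-point energy I write down a barrier in electronic energy with zero-point energy above the reactant at its lowest located minimum at ωB97M-V/def2-TZVP//B3LYP-D3(BJ)/def2-SVP in the gas phase that comes to 36.1 kcal/mol. Enthalpy gives a barrier in enthalpy above the reactant at its lowest located minimum at ωB97M-V/def2-TZVP//B3LYP-D3(BJ)/def2-SVP in the gas phase that comes to 36.6 kcal/mol. Free energy brings me to a barrier in free energy (harmonic, 1 atm) above the reactant at its lowest located minimum at ωB97M-V/def2-TZVP//B3LYP-D3(BJ)/def2-SVP in the gas phase that comes to 35.1 kcal/mol. The low modes get their own treatment, and I arrive at a barrier in free energy (low modes after Grimme, 1 atm) above the reactant at its lowest located minimum at ωB97M-V/def2-TZVP//B3LYP-D3(BJ)/def2-SVP in the gas phase that comes to 35.3 kcal/mol. The standard state is the reference pressure or concentration at which the free energy of a dissolved molecule is counted. On the other standard state I have a barrier in free energy (harmonic, 1 M) above the reactant at its lowest located minimum at ωB97M-V/def2-TZVP//B3LYP-D3(BJ)/def2-SVP in the gas phase that comes to 35.1 kcal/mol. With the low-mode treatment again, I note a barrier in free energy (low modes after Grimme, 1 M) above the reactant at its lowest located minimum at ωB97M-V/def2-TZVP//B3LYP-D3(BJ)/def2-SVP in the gas phase that comes to 35.3 kcal/mol.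

Now I hold the geometries fixed and change only the method. Keeping the structures of the saddle point and of the minima on both sides as B3LYP-D3(BJ)/def2-SVP gave them, the barrier in electronic energy above the reactant at its lowest located minimum in the gas phase is 23.6 kcal/mol at B3LYP-D3(BJ)/def2-SVP, 25.5 kcal/mol at B3LYP/6-31G(d), 34.7 kcal/mol at M06-2X/6-31G(d), 31.4 kcal/mol at PBE0-D3(BJ)/def2-SVP and 38.4 kcal/mol at ωB97M-V/def2-TZVP. I take the shifts against the geometry's own level one at a time. Going from B3LYP-D3(BJ)/def2-SVP to B3LYP/6-31G(d)//B3LYP-D3(BJ)/def2-SVP, in electronic energy in the gas phase, raises the barrier, counted from the reactant at its lowest located minimum, by 1.8 kcal/mol. Next, going from B3LYP-D3(BJ)/def2-SVP to M06-2X/6-31G(d)//B3LYP-D3(BJ)/def2-SVP, in electronic energy in the gas phase, raises the barrier, counted from the reactant at its lowest located minimum, by 11.1 kcal/mol. Then, going from B3LYP-D3(BJ)/def2-SVP to PBE0-D3(BJ)/def2-SVP//B3LYP-D3(BJ)/def2-SVP, in electronic energy in the gas phase, raises the barrier, counted from the reactant at its lowest located minimum, by 7.7 kcal/mol.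

Solvent comes last. Going from the gas phase to a conductor-like polarizable continuum model of acetonitrile at B3LYP-D3(BJ)/def2-SVP, in electronic energy, raises the barrier, counted from the reactant at its lowest located minimum, by 1.2 kcal/mol. A second shift comes next. Going from the gas phase to the SMD (solvation model based on density) continuum model of acetonitrile at B3LYP-D3(BJ)/def2-SVP, in electronic energy, raises the barrier, counted from the reactant at its lowest located minimum, by 1.2 kcal/mol. Then I switch solvent. Going from the gas phase to a conductor-like polarizable continuum model of toluene at B3LYP-D3(BJ)/def2-SVP, in electronic energy, moves the barrier, counted from the reactant at its lowest located minimum, by 0.8 kcal/mol, which counts as about the same. One more model remains. Going from the gas phase to the SMD (solvation model based on density) continuum model of toluene at B3LYP-D3(BJ)/def2-SVP, in electronic energy, moves the barrier, counted from the reactant at its lowest located minimum, by 0.6 kcal/mol, which counts as about the same.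

That leaves where the step leads. The path ends with a 15.1 kcal/mol reaction energy in electronic energy between the minima at the two ends of the path at ωB97M-V/def2-TZVP//B3LYP-D3(BJ)/def2-SVP in the gas phase. The geometry's own level gives a 1.5 kcal/mol reaction energy in electronic energy between the minima at the two ends of the path at B3LYP-D3(BJ)/def2-SVP in the gas phase. I also note a 20.2 kcal/mol reaction energy in electronic energy between the separate, relaxed molecules of the two sides at ωB97M-V/def2-TZVP//B3LYP-D3(BJ)/def2-SVP in the gas phase. The blind forecast of 17.0 kcal/mol for the reaction energy in electronic energy between the separate, relaxed molecules of the two sides at ωB97M-V/def2-TZVP//B3LYP-D3(BJ)/def2-SVP in the gas phase came out 3.2 kcal/mol too low.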